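`C[N:3](N[C:9](O)=[O:1])[CH:2]=O`

Two bonds form and one breaks in this reaction: N3-C9 forms, C2-O1 forms, and N3-C2 breaks. Which other reactions change the same bonds, and what do their barriers tell us before this case is looked at on its own?

The structures come first. The starting material is `C[N:3](N[C:9](O)=[O:1])[CH:2]=O`, an open chain. N3 carries a methyl group, the formyl carbon C2, and the neighbouring nitrogen atom. That second nitrogen is bonded to C9, the carbon of a carbamic acid group, and C9 holds a hydroxyl group and the doubly bonded oxygen O1. The product is `C[N:3]1N[C:9]1(O)[O:1][CH:2]=O`. There N3, the second nitrogen and C9 make a ring of three atoms. The formyl group has left N3 and now hangs on O1, and C9-O1 drops to a single bond. At the saddle point the reacting atoms N3, C9, O1 and C2 form a ring of four atoms.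

What do the members share?

The members of the class share this much: N3-C9 and C2-O1 form, N3-C2 breaks, and C9-O1 changes its bond order, from one reactant molecule, in the RGD1 data set, computed anew at B3LYP-D3(BJ)/def2-SVP. Nothing else is shared by rule. The numbers of the class are counted over the 33 reactions of this class from the RGD1 data set that we have computed anew, each with a path of our own that joins its two ends.

To talk about energies a convention is needed: the level is ωB97M-V/def2-TZVP//B3LYP-D3(BJ)/def2-SVP in the gas phase and the energies are given in electronic energy, unless something else is named; a barrier is counted from the minimum at the reactant end of the path. How high do these relatives sit? Counted over them, the calculations give a median barrier of the class of 67.8 kcal/mol in electronic energy above the minimum at the reactant end of the path. The same count yields a median reaction energy of the class of 32.7 kcal/mol in electronic energy.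

That median is the anchor. What does the card say for our molecule when our molecule is kept out of the count? Here the class card's estimate of 67.7 kcal/mol for the barrier in electronic energy above the minimum at the reactant end of the path at ωB97M-V/def2-TZVP//B3LYP-D3(BJ)/def2-SVP in the gas phase, made without this reaction, came out 9.7 kcal/mol too low. How good is such a guess across the set? The check on the card itself gives a mean absolute error of 6.2 kcal/mol for the card's own estimate of the barrier in electronic energy (the median of the other members), each member left out in turn, and for 15% of the members the left-out estimate lies within two kcal/mol of the calculated barrier.

Now the molecule's own energies. For the shift of the formyl group with ring closure the computed path has a barrier of 77.4 kcal/mol in electronic energy above the minimum at the reactant end of the path at ωB97M-V/def2-TZVP//B3LYP-D3(BJ)/def2-SVP in the gas phase. From one end of that path to the other it shows a reaction energy of 46.2 kcal/mol in electronic energy between the minima at the two ends of the path at ωB97M-V/def2-TZVP//B3LYP-D3(BJ)/def2-SVP in the gas phase.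

Where along the way does the saddle point lie, and which of the changing bonds has come further? For that question, bond orders are Wiberg bond orders in the IAO basis, at B3LYP-D3(BJ)/def2-SVP. By this measure this is a central transition state. Of the two new bonds, at the transition state, N3-C9 is further along than C2-O1. Set against the bond that opens, N3-C9 is further along than N3-C2 at the transition state.

The lengths remain. Among the relatives the ring-closing bond spans from a 10th-percentile N3-C9 length of 1.45 Å at the transition states of the class to a 90th-percentile N3-C9 length of 1.60 Å. For the bond from the formyl carbon to oxygen the count has a 10th-percentile C2-O1 length of 1.60 Å. How did the card do on distances for our case? For the ring-closing bond, the class card's estimate of 1.49 Å for N3-C9 at the transition state, made without this reaction, came out 0.01 Å too long. For the new bond to oxygen, the class card's estimate of 1.82 Å for C2-O1 at the transition state, made without this reaction, came out 0.07 Å too long. For the bond that opens, the class card's estimate of 1.72 Å for N3-C2 at the transition state, made without this reaction, came out 0.01 Å too short. The optimised saddle point of this reaction has N3-C9 at 1.48 Å and C2-O1 at 1.75 Å and N3-C2 at 1.73 Å at the transition state.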